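Look at the reactant, `[H]/N=[C:7]1/[N:1]=[CH:3]N=[C:5]1C`, and read it slowly with me. You see a ring of five atoms as drawn. C7 sits in that ring and carries an imine nitrogen outside it, with a hydrogen on that nitrogen. On one side C7 is bonded to N1, on the other to C5, and C5 bears the methyl group. C3 carries a single hydrogen and stands between N1 and the other ring nitrogen, the one that is also joined to C5.

Now the product, `CC1=N[C@H]1N=C=N`. What has happened? With the labels in place the step is `[H]/N=[C:7]1/[N:1]=[CH:3]N=[C:5]1C>>C[C:5]1=N[C@H:3]1[N:1]=[C:7]=N`. C7-C5 breaks. C5-C3 forms, so C5, C3 and the nitrogen between them make a ring of three atoms as drawn. C3-N1 drops to a single bond, and C7-N1 rises to a double bond. That leaves C7 outside the small ring, doubly bonded to two nitrogens, with the chain hanging from C3 through N1.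

At the saddle point the reacting atoms C7, N1, C3 and C5 form a ring of four atoms. The saddle point and the minima on both sides of it were optimised at B3LYP-D3(BJ)/def2-SVP; the other levels are single points on those geometries.

Here are the questions for you. How high is the barrier of this step? And what does going to each of the other levels do to that number?

One convention before any energy: barriers are counted from the minimum at the reactant end of the path; unless something else is named they are given in electronic energy, in the gas phase, at B3LYP-D3(BJ)/def2-SVP.

Take the shifts one level at a time. Within the same basis set, going from B3LYP-D3(BJ)/def2-SVP to B3LYP/def2-SVP//B3LYP-D3(BJ)/def2-SVP, in electronic energy in the gas phase, lowers the barrier, counted from the minimum at the reactant end of the path, by 1.1 kcal/mol. For the remaining level, going from B3LYP-D3(BJ)/def2-SVP to M06-2X/def2-TZVP//B3LYP-D3(BJ)/def2-SVP, in electronic energy in the gas phase, raises the barrier, counted from the minimum at the reactant end of the path, by 2.3 kcal/mol.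

Now you are ready for the barriers themselves, in the same order of levels: on the geometries optimised at B3LYP-D3(BJ)/def2-SVP, the saddle point's and those of the minima on both sides, the barrier in electronic energy above the minimum at the reactant end of the path in the gas phase comes to 78.9 kcal/mol at B3LYP-D3(BJ)/def2-SVP, 77.7 kcal/mol at B3LYP/def2-SVP and 81.2 kcal/mol at M06-2X/def2-TZVP.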